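`CO[C:4]1=[N:5][C@H:8](c2ccccc2)[CH2:1]1`

The bonds to be made and broken lie among the four labelled atoms C1, C4, N5 and C8 of `CO[C:4]1=[N:5][C@H:8](c2ccccc2)[CH2:1]1>>CO[C:4](/[N:5]=[CH:8]\c1ccccc1)=[CH2:1]`. As drawn, from left to right, this step is a four-electron ring opening of a 1-azetine. The reactant, `CO[C:4]1=[N:5][C@H:8](c2ccccc2)[CH2:1]1`, is a neutral four-membered ring of three carbons and one nitrogen, with the ring atoms in the sequence C4, N5, C8, C1. C4 carries a double bond to N5, a single bond to C1 and, outside the ring, a methoxy group through its oxygen. C8 is a saturated ring carbon: it is bonded to N5 and C1 and bears one hydrogen and a phenyl group, and it is the one stereocentre of the molecule as drawn. C1 is a methylene carbon with two hydrogens, bonded to C4 and C8. One bond is lost in this step: C1-C8 breaks, and the ring opens there. No pair of atoms that is unbonded in the reactant becomes bonded. The other three changes are changes of order: C1-C4 rises to a double bond, N5-C8 rises to a double bond, and C4-N5 drops to a single bond. The methoxy group stays on C4, the phenyl group stays on C8, and no hydrogen changes its atom, so reactant and product are isomers. The product, `[CH2:1]=[C:4](/[N:5]=[CH:8]\c1ccccc1)OC`, is an open chain with a terminal methylene end at C1. C8 is no longer a stereocentre, and across the new double bond to N5 its phenyl group is drawn cis to C4. In this class one molecule passes through the saddle point; level, geometries and harmonic frequencies: B3LYP-D3(BJ)/def2-SVP, gas phase; both barriers count from the reactant at its lowest located minimum. Added here is the change in zero-point energy, the energy that a molecule's vibrations keep even at absolute zero. The barrier goes from 36.5 kcal/mol in electronic energy to 34.5 kcal/mol with zero-point energy: by -2.0 kcal/mol. Four in five of 329 counted reactions of the class show a correction from -2.1 kcal/mol to -1.5 kcal/mol, median -1.8 kcal/mol. A margin of 0.3 kcal/mol around the electronic barrier less 1.8 kcal/mol took in at least four in five of these reactions: keep it for a further reaction. For this reaction the median correction gives 34.7 kcal/mol, the computed barrier 34.5 kcal/mol: a gap of 0.2 kcal/mol, inside the margin.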